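A: The forecaster saw only the drawn structures, the list of bonds that change, the method and the medium. It saw no geometry of the saddle point and no energy.

B: And what do the drawings show?

A: The reactant is `N[CH2:1][CH:8]=[C:6]=O` and the product is `N/[CH:1]=[CH:8]\[CH:6]=O`. C1 carries the amino group and H1, C8 stands between C1 and C6, and C6 is the carbon that bears the oxygen. C1-H1 breaks and C6-H1 forms. C1-C8 rises to a double bond and C8-C6 drops to a single bond. The reacting atoms C1, C8, C6 and H1 form a ring of four atoms at the transition state.

B: How did the forecaster get from there to a height for the barrier?

A: The forecaster reasoned that a hydrogen bridging two carbons over a third would be poorly bonded to both. It reasoned that the orbital phases over the three carbons should work against such a transfer, so it expected the climb to be large. The forecaster thought the amino group would help somewhat by feeding electron density into the new double bond. It reasoned further that the lone pair could steady C1 while H1 leaves with hydride-like character, so its guess should sit below what it assumed for a system that lacks the amino group.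

B: And the look of the transition state?

A: The forecaster expected the product to be strongly stabilised, yet it thought the geometric constraint would keep the two partial bonds roughly balanced. It expected H1 to stand at about equal distance from both carbons, with the breaking bond guessed as the shorter of the two. To the forecaster the transition state should be central.

B: Then the geometry. Where does H1 stand?

A: The calculation gives 1.42 Å for C6-H1 and 1.57 Å for C1-H1 at the transition state.

B: How far has each bond changed?

A: A word on terms: by bond order is meant the Wiberg bond order in the IAO basis, by charge the IAO charge, at B3LYP-D3(BJ)/def2-SVP on the data set's geometries. On each bond's share: C6-H1 has made 49% of its change in bond order at the transition state, and C1-H1 has made 61% of its change in bond order. The calculation also gives a synchronicity of 0.90 at the transition state.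

B: Now the energies. Under which convention?

A: For the convention, what follows is electronic energy at B3LYP-D3/TZVP in the gas phase wherever nothing else is named, with each barrier counted from the reactant as the data set optimised it on its own. The energies are the RGD1 data set's own, at B3LYP-D3/TZVP; the set assigned the saddle point to this reaction with a trained classifier and reports no path followed from it at a DFT level; bond orders and charges are ours, at B3LYP-D3(BJ)/def2-SVP on the data set's geometries. The calculation gives a 45.6 kcal/mol barrier in electronic energy at B3LYP-D3/TZVP in the gas phase (above the reactant as the data set optimised it on its own).

B: And between the two sides?

A: The calculation gives a reaction energy of -19.7 kcal/mol in electronic energy at B3LYP-D3/TZVP in the gas phase (between the molecules of the two sides, each as the data set optimised it on its own). For the back reaction it gives a reverse barrier of 65.3 kcal/mol in electronic energy at B3LYP-D3/TZVP in the gas phase (above the product as the data set optimised it on its own).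

B: Take the guesses one by one. The barrier?

A: On the barrier, the blind forecast of 45.0 kcal/mol for the barrier in electronic energy at B3LYP-D3/TZVP in the gas phase (above the reactant as the data set optimised it on its own) came out 0.6 kcal/mol too low, which counts as a hit.

B: The position of the transition state?

A: On that point, the blind forecast that the transition state would be central holds: the transition state is central.

B: The forming bond?

A: For its length, the blind forecast of 1.45 Å for C6-H1 at the transition state came out 0.03 Å too long, which counts as a hit.

B: And the breaking bond?

A: For that one, the forecast of 1.38 Å for C1-H1 came out 0.19 Å too short.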